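Student: How high does the acetyl group have to climb to get from carbon to nitrogen in `[H]/N=C(/O)C(N)C(C)=O`, and what does the saddle point look like?

Tutor: Let me begin with somebody who tried to answer that blind. The forecaster could see the drawn reactant, the drawn product `CC(=O)N/C(O)=C/N`, and the list of bonds that change. It could see no length, no bond order, no charge and no energy from any calculation.

Here is the step with its labels: `[H]/[N:2]=[C:7](/O)[CH:1](N)[C:3](C)=O>>C[C:3](=O)[NH:2]/[C:7](O)=[CH:1]/N`. In the reactant the acetyl carbon C3 is bonded to C1, C1 is bonded to C7, and C7 carries a double bond to N2. In the product C3 is bonded to N2. So N2-C3 forms and C3-C1 breaks. C7-C1 rises to a double bond, and N2-C7 drops to a single bond. The four reacting atoms N2, C7, C1 and C3 make a ring of four at the transition state.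

Now the reasoning. The forecaster pictured the lone pair on the imine nitrogen attacking the carbonyl carbon of the acetyl group while the bond to the alpha carbon loosened. The forecaster argued that a four-membered cyclic arrangement with a breaking carbon-carbon sigma bond should be costly, and it reasoned from uncatalysed acyl shifts of this type toward its figure for the barrier. Both partial bonds were expected to be long. The forming bond to nitrogen was expected to be the shorter of the two, since the forecaster thought that nitrogen attack would be slightly in front. The forecaster judged bond making and bond breaking to be roughly balanced, and it concluded that the transition state would be central.

Next, where the numbers come from.

The RGD1 data set reports no path followed from this saddle point at a DFT level; it assigned the saddle point to this reaction with a trained classifier. The saddle point and the energies are the set's: electronic energies at B3LYP-D3/TZVP in the gas phase, each side as the set optimised it. Ours, at B3LYP-D3(BJ)/def2-SVP on the set's geometries, are the bond orders (Wiberg, IAO basis) and the IAO charges.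

Look at the geometry of the four-membered ring. The saddle point shows N2-C3 at 2.01 Å and C3-C1 at 2.16 Å at the transition state. The bond orders that go with these two lengths are a bond order of 0.37 for N2-C3 and a bond order of 0.30 for C3-C1. On how far each has come: N2-C3 has made 30% of its change in bond order, and C3-C1 has made 69% of its change in bond order. On the two changing bonds: C3-C1 is further along than N2-C3 at the transition state. So the guess that nitrogen attack would be slightly in front does not hold, and making and breaking are less balanced in their progress than forecast. For the pair as a whole, on average the two forming and breaking bonds stand at 50% of their change in bond order at the transition state. The other two sides of the ring show a bond order of 1.24 for C7-C1 and a bond order of 1.21 for N2-C7. The charges there are 0.41 e on C3, -0.12 e on C1 and -0.59 e on N2.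

Then your question about the height. The calculation gives a 59.4 kcal/mol barrier above the reactant. For the balance between the two sides it gives a -2.2 kcal/mol reaction energy. For the way back it gives a reverse barrier above the product that comes to 61.6 kcal/mol.

Now the verdicts, item by item. On the forming bond: the blind forecast of 1.90 Å for N2-C3 at the transition state is 0.11 Å shorter than the calculated value and counts as a hit. On the breaking bond: the forecast of 2.10 Å for C3-C1 is 0.06 Å shorter than the calculated value and counts as a hit. On the position of the saddle point: the blind forecast that the transition state would be central holds: the transition state is central. On the height: the blind forecast of 38.0 kcal/mol for the barrier lies 21.4 kcal/mol under the calculated value.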